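The forecaster could see the drawn structures, the list of bonds that change, and the method to be used. It could see no energy, no distance and no bond order from the calculation itself.

The starting material is `[O:7]=[CH:5][c:1]1[n:8]cco1`, an oxazole ring that carries a formyl group on C1, the ring carbon that sits between the ring oxygen and N8. The products are `[C-]#[O+]` and `[c-]1[nH]cc[o+]1`. Written with labels, the step is `c1c[n:8][c:1]([CH:5]=[O:7])o1>>[O+:7]#[C-:5].c1c[nH:8][c-:1][o+]1`. The drawing shows what must happen. C5-C1 breaks, and the formyl carbon is cut away from the ring. C5-H5 breaks as well. N8-H5 forms, and the hydrogen ends up on the ring nitrogen next to the old point of attachment. The atoms C1, C5, H5 and N8 make a ring of four atoms at the transition state.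

From this the forecaster reasoned toward a barrier. It reasoned that a hydrogen crossing a ring of four atoms would be poorly bonded to both of its partners while a strong carbon-carbon bond is being given up. The forecaster expected some relief from the carbon monoxide that departs, whose bonding should tighten as the formyl carbon leaves. It also expected the carbon left behind to be helped by its nitrogen and oxygen neighbours. Even with both helps, the forecaster expected a costly step. The forecaster judged the overall change to be an energetic loss, so it expected the transition state to lie toward the product side. On the geometry, it expected the bond from ring to formyl carbon to be clearly stretched there. The hydrogen should by then be partly detached from its carbon.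

Now to the calculated saddle point. The calculation gives lengths of 1.31 Å for N8-H5 and 2.02 Å for C5-C1 and 1.38 Å for C5-H5 at the transition state. For scale, the starting aldehyde has a C5-C1 distance of 1.47 Å at the reactant end of the path and a C5-H5 distance of 1.12 Å. The finished bond to nitrogen has an N8-H5 distance of 1.02 Å at the product end of the path. The motion across the top of the barrier belongs to a single imaginary frequency of 1433i cm-1. Within that motion, N8-H5 makes up 50% of the stretching of the three forming and breaking bonds in the imaginary mode, and C5-H5 makes up 49% of the stretching of the three forming and breaking bonds in the imaginary mode. As for the third bond, C5-C1 makes up 1% of the stretching of the three forming and breaking bonds in the imaginary mode.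

How far has each bond gone at that point? A word on terms: by bond order is meant the Wiberg bond order in the IAO basis, by charge the IAO charge, at B3LYP-D3(BJ)/def2-SVP. By that count C5-C1 has made 53% of its change in bond order at the transition state, and C5-H5 has made 49% of its change in bond order. For the new bond, N8-H5 has made 46% of its change in bond order. The average says that the three forming and breaking bonds have made 49% of their change in bond order on average. On the course of the hydrogen transfer, along the path C5-H5 and N8-H5 change together, and the path runs in one stage. The carbonyl bond of the leaving fragment shows a bond order of 2.24 for O7-C5 at the transition state.

The charges tell how the hydrogen travels. The calculation puts 0.11 e on H5 at the reactant end of the path and then 0.25 e on H5 at the transition state. The ring carbon carries 0.23 e on C1 at the reactant end of the path and 0.04 e on C1 at the transition state.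

That leaves the energies, and here a convention is needed: what follows is electronic energy at ωB97M-V/def2-TZVP on geometries from B3LYP-D3(BJ)/def2-SVP in the gas phase wherever nothing else is named, with each barrier counted from the minimum at the reactant end of the path. The calculation gives a 64.7 kcal/mol barrier in electronic energy above the minimum at the reactant end of the path at ωB97M-V/def2-TZVP//B3LYP-D3(BJ)/def2-SVP in the gas phase. Across the whole step it gives a reaction energy of 27.1 kcal/mol in electronic energy between the minima at the two ends of the path at ωB97M-V/def2-TZVP//B3LYP-D3(BJ)/def2-SVP in the gas phase.

The guesses can now be taken one at a time. On the height of the climb, the blind forecast of 58.0 kcal/mol for the barrier in electronic energy above the minimum at the reactant end of the path at ωB97M-V/def2-TZVP//B3LYP-D3(BJ)/def2-SVP in the gas phase came out 6.7 kcal/mol too low. On where the saddle point sits along the way, the blind forecast that the transition state would be late does not hold: the transition state is central. On the bond between ring and formyl carbon, the blind forecast of 1.95 Å for C5-C1 at the transition state came out 0.07 Å too short, which counts as a hit. On the bond that gives up the hydrogen, the forecast of 1.35 Å for C5-H5 came out 0.03 Å too short, which counts as a hit.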